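Look at the step as drawn: `[CH:7]#[N+:5][NH-:2].C[N:8]=[CH2:6]>>C[N:8]1[CH:7]=[N:5][NH:2][CH2:6]1`. What sits on the reacting atoms? C7 carries a single hydrogen and is triply bonded to N5. N5 bears the formal plus charge and links on to N2, and N2 carries a hydrogen and the formal minus charge. Now the partner: N8 carries a methyl group and is doubly bonded to C6, a methylene end.

Which bonds must change, then? You need two new bonds, C7-N8 and N2-C6, and they close a five-membered ring of N8, C7, N5, N2 and C6. N8-C6 drops to a single bond. C7-N5 is drawn triple on the left and double on the right. The step drawn here, read from left to right, is a 1,3-dipolar cycloaddition of a nitrile imine to an imine.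

At the saddle point, the reacting atoms form a ring of five atoms. That saddle point and the minima on both sides were optimised at B3LYP-D3(BJ)/def2-SVP, and each further level here is a single point on those geometries. So you have two open questions. What does each further level do to the barrier? And how high is the barrier at each one?

Energies are given in electronic energy at B3LYP-D3(BJ)/def2-SVP in the gas phase, unless something else is named, and a barrier is counted from the separated molecules. Take the basis set first: set against B3LYP-D3(BJ)/def2-SVP, B3LYP-D3(BJ)/def2-TZVP//B3LYP-D3(BJ)/def2-SVP raises the barrier, counted from the separated molecules, by 2.0 kcal/mol, both in electronic energy in the gas phase. Now take a level with a different functional as well: set against B3LYP-D3(BJ)/def2-SVP, ωB97X-D/def2-TZVP//B3LYP-D3(BJ)/def2-SVP raises the barrier, counted from the separated molecules, by 4.4 kcal/mol, both in electronic energy in the gas phase.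

And the barriers themselves? In this case, with the saddle point and the minima on both sides kept as optimised at B3LYP-D3(BJ)/def2-SVP, the barrier in electronic energy above the separated molecules in the gas phase comes to 2.6 kcal/mol at B3LYP-D3(BJ)/def2-SVP, 4.6 kcal/mol at B3LYP-D3(BJ)/def2-TZVP and 7.0 kcal/mol at ωB97X-D/def2-TZVP.

What about the two ends of the step? The calculation arrives at a reaction energy in electronic energy between the separate, relaxed molecules of the two sides at B3LYP-D3(BJ)/def2-SVP in the gas phase that comes to -59.7 kcal/mol. Next in the same order stands a reaction energy in electronic energy between the separate, relaxed molecules of the two sides at B3LYP-D3(BJ)/def2-TZVP//B3LYP-D3(BJ)/def2-SVP in the gas phase that comes to -53.7 kcal/mol. The third entry is a reaction energy in electronic energy between the separate, relaxed molecules of the two sides at ωB97X-D/def2-TZVP//B3LYP-D3(BJ)/def2-SVP in the gas phase that comes to -62.3 kcal/mol.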